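`O=C(c1cccc([C:6]2=[CH:4][C:9](=[O:8])[C:7](=[O:1])[O:2]2)c1)C(F)(F)F`

A: Take the five-membered ring of the reactant. C6 carries a benzene ring, whose other substituent is the trifluoroacetyl group, and C6 is double-bonded to C4, which bears a hydrogen. O2 joins C6 to C7. C7 and C9 are neighbouring carbonyl carbons, C7 with O1 and C9 with O8.

B: And what leaves? Write the step out.

A: The step in full is `O=C(c1cccc([C:6]2=[CH:4][C:9](=[O:8])[C:7](=[O:1])[O:2]2)c1)C(F)(F)F>>O=C(c1cccc([C:6]([CH:4]=[C:9]=[O:8])=[O:2])c1)C(F)(F)F.[C-:7]#[O+:1]`. As drawn, from left to right, this step is a loss of carbon monoxide from a furan-2,3-dione to an alpha-oxoketene.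

B: Which bonds does the drawing change?

A: O2-C7 and C7-C9 break, so C7 departs with O1 as carbon monoxide. The ring is gone. O2-C6 rises to a double bond, C4-C6 drops to a single bond, C9-C4 rises to a double bond, and C7-O1 rises to a triple bond.

B: How high is the saddle point of this step, and how far does that number differ from level to level?

A: The saddle point and the minima on both sides were optimised at B3LYP-D3(BJ)/def2-SVP, and each other level is a single point on those geometries. The level is B3LYP-D3(BJ)/def2-SVP in the gas phase and the energies are given in electronic energy, unless something else is named; a barrier is counted from the reactant at its lowest located minimum. On that footing the step has a 27.3 kcal/mol barrier in electronic energy above the reactant at its lowest located minimum at B3LYP-D3(BJ)/def2-SVP in the gas phase.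

B: What does a second basis set give?

A: On those geometries the step comes out with a 26.4 kcal/mol barrier in electronic energy above the reactant at its lowest located minimum at B3LYP-D3(BJ)/6-31G(d)//B3LYP-D3(BJ)/def2-SVP in the gas phase.

B: And a second functional?

A: There the step carries a 33.6 kcal/mol barrier in electronic energy above the reactant at its lowest located minimum at PBE0-D3(BJ)/def2-SVP//B3LYP-D3(BJ)/def2-SVP in the gas phase.

B: Now the two sides as separate molecules. What is the reaction energy at each level?

A: The geometry's own level has a reaction energy of 21.0 kcal/mol in electronic energy between the separate, relaxed molecules of the two sides at B3LYP-D3(BJ)/def2-SVP in the gas phase. Next comes a reaction energy of 21.3 kcal/mol in electronic energy between the separate, relaxed molecules of the two sides at B3LYP-D3(BJ)/6-31G(d)//B3LYP-D3(BJ)/def2-SVP in the gas phase. The last of the three is a reaction energy of 28.7 kcal/mol in electronic energy between the separate, relaxed molecules of the two sides at PBE0-D3(BJ)/def2-SVP//B3LYP-D3(BJ)/def2-SVP in the gas phase.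

B: Back to the barrier. What separates the second basis set from the geometry's own level?

A: Set against B3LYP-D3(BJ)/def2-SVP, B3LYP-D3(BJ)/6-31G(d)//B3LYP-D3(BJ)/def2-SVP moves the barrier, counted from the reactant at its lowest located minimum, by 0.9 kcal/mol, which counts as about the same, both in electronic energy in the gas phase.

B: And the second functional?

A: Set against B3LYP-D3(BJ)/def2-SVP, PBE0-D3(BJ)/def2-SVP//B3LYP-D3(BJ)/def2-SVP raises the barrier, counted from the reactant at its lowest located minimum, by 6.3 kcal/mol, both in electronic energy in the gas phase. Outside that comparison, for steps of this kind the more reliable ωB97M-V/def2-TZVP puts the reaction energy about 8 kcal/mol lower than B3LYP-D3(BJ)/def2-SVP does, which would make it about +13 kcal/mol for this step. ωB97M-V/def2-TZVP also gives this step a barrier of 27.2 kcal/mol.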